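The bonds to be made and broken are read from the reaction as drawn: `CC(C)O[CH2:3][C:6](=O)[N:4]=[N+:1]=[N-:9]>>CC(C)O[CH2:3][N:4]=[C:6]=O.[N:1]#[N:9]`. As drawn, from left to right, this step is a Curtius rearrangement. C3-N4 forms. C3-C6 breaks, and N4-N1 breaks. C6-N4 rises to a double bond, and N1-N9 rises to a triple bond.

The reactant, `CC(C)O[CH2:3][C:6](=O)[N:4]=[N+:1]=[N-:9]`, is a single neutral molecule, an acyl azide. Its isopropyl group is bonded to an ether oxygen, that oxygen to the methylene carbon C3, C3 to the carbonyl carbon C6, and C6 to the azide unit through N4. C3 carries two hydrogens beside the ether oxygen and C6. These two hydrogens and the ether oxygen stay on C3 through the step, and the isopropyl group stands outside the bonds that change. The partner that differs at C3 is its fourth one: C6 on the left of the arrow, N4 on the right. C6 bears a double bond to its oxygen, and that bond is drawn the same on both sides. N4 carries no hydrogen; in the reactant it has a single bond to C6 and a double bond to N1. N1 bears the formal positive charge and N9 the formal negative charge, and both formal charges are absent from the products.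

Two molecules stand on the right, with the same atoms as on the left: `CC(C)O[CH2:3][N:4]=[C:6]=O`, an isocyanate, and `[N:1]#[N:9]`, dinitrogen. The C3-N4 bond is new in the isocyanate. N4 now stands between C3 and C6, and C6 bears two double bonds, one to N4 and one to oxygen. N1 and N9 make up the second product, a molecule of two atoms joined by a triple bond.

In this class one molecule passes through the saddle point; level, geometries and harmonic frequencies: B3LYP-D3(BJ)/def2-SVP; an ideal gas, 298.15 K, 1 atm; barriers count from the reactant at its lowest located minimum. Added here are the changes in zero-point energy and thermal enthalpy and the entropy term, which is minus the temperature times the change in entropy. The barrier goes from 35.6 kcal/mol in electronic energy to 32.1 kcal/mol in free energy: by -3.5 kcal/mol. By itself the entropy term is -1.2 kcal/mol: on one molecule's way to the saddle point, translation and nearly all rotation stay as they were. 220 reactions counted for the class: a median correction of -3.6 kcal/mol, four in five between -4.9 kcal/mol and -3.1 kcal/mol; here it lies inside that range. Among these reactions a correction of -3.6 kcal/mol brought the electronic barrier to the one in free energy, within a margin of 1.3 kcal/mol, in at least four cases in five. For this reaction the median correction gives 32.0 kcal/mol, the computed barrier 32.1 kcal/mol: a gap of 0.1 kcal/mol, inside the margin.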